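`CCO[C:9](/[CH:1]=[CH:4]\[CH:3]=[CH:8]/[CH:6]=[CH2:7])=[CH2:2]`

How much of the new C7-C2 bond exists at the top of the climb, and how high is that climb? Here is the step as drawn: `CCO[C:9](/[CH:1]=[CH:4]\[CH:3]=[CH:8]/[CH:6]=[CH2:7])=[CH2:2]>>CCO/[C:9]1=[CH:1]/[CH:4]=[CH:3]\[CH:8]=[CH:6]/[CH2:7][CH2:2]1`.

Reading the two sides, note to self: the left side is an open chain of eight carbons, in the sequence C2, C9, C1, C4, C3, C8, C6, C7, with double bonds drawn at C9-C2, C1-C4, C3-C8 and C6-C7. The right side holds an eight-membered ring. One bond forms, C7-C2, joining the two methylene ends of the chain, and no bond breaks outright. C9-C2, C4-C1, C8-C3 and C7-C6 each drop to a single bond; C1-C9, C3-C4 and C6-C8 each rise to a double bond. The ethoxy group sits on C9, right beside the C2 end, while C7 carries hydrogens alone. Open questions: how close do the two ends get at the saddle point, how far has the new bond come there, where do the other bonds stand, and do the ends carry different charges?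

The step drawn here, read from left to right, is an 8 pi electrocyclic ring closure of an octatetraene. The barrier is counted from the lowest conformer of the tetraene; the reactant end of the computed path is a coiled form of the chain that lies above that conformer, so a height counted from that end is smaller and is not the barrier of the reaction.

On to the saddle point. The optimised structure has a C7-C2 distance of 2.35 Å at the transition state, against a C7-C2 distance of 1.54 Å at the product end of the path. The bond orders are of Wiberg's kind, in the IAO basis and the charges are IAO charges, at B3LYP-D3(BJ)/def2-SVP. Across that gap sits a bond order of 0.29 for C7-C2 at the transition state, and C7-C2 has made 26% of its change in bond order. The saddle point is early.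

Now the rest of the chain. Among the bonds drawn single in the tetraene, the transition state has a bond order of 1.32 for C6-C8 at the transition state, a bond order of 1.32 for C3-C4 and a bond order of 1.25 for C1-C9. At the two double bonds drawn at the chain ends, the calculation has a bond order of 1.56 for C7-C6 and a bond order of 1.49 for C9-C2.

What about the charges at the two ends? C2, beside the ethoxy-bearing carbon, carries -0.37 e on C2 at the reactant end of the path, then -0.33 e on C2 at the transition state. Its partner C7 carries -0.26 e on C7 at the reactant end of the path, then -0.24 e on C7 at the transition state.

How high is the climb, then? What follows is electronic energy at ωB97M-V/def2-TZVP on geometries from B3LYP-D3(BJ)/def2-SVP in the gas phase, with each barrier counted from the reactant at its lowest located minimum, wherever nothing else is named. For the climb to this saddle point, the calculation has a barrier of 17.4 kcal/mol in electronic energy above the reactant at its lowest located minimum at ωB97M-V/def2-TZVP//B3LYP-D3(BJ)/def2-SVP in the gas phase. The step ends with a -15.6 kcal/mol reaction energy in electronic energy between the reactant and the product, each at its lowest located minimum at ωB97M-V/def2-TZVP//B3LYP-D3(BJ)/def2-SVP in the gas phase.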